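`C[c:7]1[n:10][cH:9][cH:5][n:6][n:8]1.COC(=O)O[CH:11]=[CH2:3]`

Two bonds have to be made here, C7-C11 and C5-C3, and no bond has to be broken outright. In `C[c:7]1[n:10][cH:9][cH:5][n:6][n:8]1`, C7 is the ring carbon that carries the methyl group, set between N8 and N10, and C5 is the ring carbon next to N6, across the ring from C7. In `[CH2:3]=[CH:11]OC(=O)OC`, C11 is the alkene carbon that bears the carbonate oxygen, and C3 is the methylene end. C11-C3 drops to a single bond. In the drawn product `COC(=O)O[C@H:11]1[CH2:3][C@H:5]2[CH:9]=[N:10][C@:7]1(C)[N:8]=[N:6]2`, N6 and N8 are joined by a double bond and N10 and C9 by another. C7 and C5 are the bridgeheads of a bicycle with three bridges of two atoms each: N8 and N6, N10 and C9, C11 and C3. No atom leaves in this step.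

We work from one set of structures: the saddle point and the minima on both sides, optimised at B3LYP-D3(BJ)/def2-SVP in the gas phase. Every other level is a single point on those structures. What does each single point do to the barrier of this step? How high is the barrier at each level, and what is the reaction energy? We fix our convention on the board: unless something else is named, an energy here is an electronic energy at B3LYP-D3(BJ)/def2-SVP in the gas phase, and a barrier is counted from the separated molecules.

We start with the dispersion term. At B3LYP-D3(BJ)/def2-SVP, in electronic energy, the D3(BJ) dispersion term lowers the barrier, counted from the separated molecules, by 10.9 kcal/mol. Now the single points. Set against B3LYP-D3(BJ)/def2-SVP, M06-2X/6-311+G(d,p)//B3LYP-D3(BJ)/def2-SVP raises the barrier, counted from the separated molecules, by 1.7 kcal/mol, both in electronic energy in the gas phase. A different basis set comes next: set against B3LYP-D3(BJ)/def2-SVP, M06-2X/def2-TZVP//B3LYP-D3(BJ)/def2-SVP raises the barrier, counted from the separated molecules, by 4.7 kcal/mol, both in electronic energy in the gas phase. Then comes the last single point: set against B3LYP-D3(BJ)/def2-SVP, ωB97X-D/6-311+G(d,p)//B3LYP-D3(BJ)/def2-SVP raises the barrier, counted from the separated molecules, by 5.2 kcal/mol, both in electronic energy in the gas phase.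

And how high is the barrier itself at each level? Keeping the structures of the saddle point and of the minima on both sides as B3LYP-D3(BJ)/def2-SVP gave them, the barrier in electronic energy above the separated molecules in the gas phase is 18.8 kcal/mol at B3LYP-D3(BJ)/def2-SVP, 29.8 kcal/mol at B3LYP/def2-SVP, 20.5 kcal/mol at M06-2X/6-311+G(d,p), 23.5 kcal/mol at M06-2X/def2-TZVP and 24.1 kcal/mol at ωB97X-D/6-311+G(d,p).

Now we turn to the two ends of the reaction, the separated reactants and the product. On the board we write a -13.4 kcal/mol reaction energy in electronic energy between the separate, relaxed molecules of the two sides at B3LYP-D3(BJ)/def2-SVP in the gas phase. Beside it goes a -4.1 kcal/mol reaction energy in electronic energy between the separate, relaxed molecules of the two sides at B3LYP/def2-SVP//B3LYP-D3(BJ)/def2-SVP in the gas phase. Under those stands a -17.6 kcal/mol reaction energy in electronic energy between the separate, relaxed molecules of the two sides at M06-2X/6-311+G(d,p)//B3LYP-D3(BJ)/def2-SVP in the gas phase. Next we add a -14.3 kcal/mol reaction energy in electronic energy between the separate, relaxed molecules of the two sides at M06-2X/def2-TZVP//B3LYP-D3(BJ)/def2-SVP in the gas phase. The row ends with a -16.7 kcal/mol reaction energy in electronic energy between the separate, relaxed molecules of the two sides at ωB97X-D/6-311+G(d,p)//B3LYP-D3(BJ)/def2-SVP in the gas phase.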